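`N#C/[CH:5]=[CH:2]\[CH:6]=[CH2:7].N#C[C:4]#[CH:1]`

Start with C7-C1 and C5-C4, the two bonds to be made in `N#C/[CH:5]=[CH:2]\[CH:6]=[CH2:7].N#C[C:4]#[CH:1]>>N#C[C@H:5]1[CH:2]=[CH:6][CH2:7][CH:1]=[C:4]1C#N`. The step drawn here, read from left to right, is a Diels-Alder reaction with an alkyne as the dienophile. What are you looking at on the left? The diene `[CH2:7]=[CH:6]/[CH:2]=[CH:5]\C#N` is an open chain of four carbons, C5, C2, C6 and C7, with double bonds at C2-C5 and C7-C6. The alkyne `[CH:1]#[C:4]C#N` has its triple bond at C1-C4. And on the right? The product `N#C[C:4]1=[CH:1][CH2:7][CH:6]=[CH:2][C@@H:5]1C#N` is a six-membered ring, running C5, C2, C6, C7, C1, C4 and back to C5. C7-C1 and C5-C4 are the new bonds there. Is any link between two atoms gone? None is: C2-C5 drops to a single bond, C7-C6 drops to a single bond, and C6-C2 rises to a double bond. C1-C4, triple on the left, is a double bond on the right. What sits at the reacting atoms? C5 carries a cyano group and one hydrogen, C7 is a methylene end, C4 carries a cyano group too, and C1 carries one hydrogen. In the product, C5 is a stereocentre. Both levels are run on one set of geometries, from B3LYP-D3(BJ)/def2-SVP; by reaction energy is meant the difference between the separate, relaxed molecules of the two sides; the energies are electronic, in the gas phase. From M06-2X/def2-TZVP to ωB97M-V/def2-TZVP this step's reaction energy goes from -57.5 kcal/mol to -60.8 kcal/mol: the reaction energy shifts by -3.3 kcal/mol. Among the 121 steps counted for this class, the shift has its median at -4.1 kcal/mol; -5.1 kcal/mol to -3.3 kcal/mol holds eight of ten; this step, one of those counted, lies at the upper end of that span. For a further step in this class, its reaction energy at M06-2X/def2-TZVP less 4.1 kcal/mol stands for the one at ωB97M-V/def2-TZVP, with a margin of 1.0 kcal/mol, that span's farthest reach from its median; such a margin covers the move from one level to the other and says nothing of the error left at the second. On this step: -57.5 kcal/mol less 4.1 kcal/mol gives -61.6 kcal/mol, where ωB97M-V/def2-TZVP gives -60.8 kcal/mol, 0.8 kcal/mol away, inside the margin.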